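`C=C/[CH:4]=[N+:5](/C)[O-:9].C[C:7](C)=[CH:6]C(=O)C(F)(F)F`

Start with the ring of reacting atoms at the saddle point, five in all: C4, N5 and O9 from the one molecule, C6 and C7 from the other, in `C=C/[CH:4]=[N+:5](/C)[O-:9].C[C:7](C)=[CH:6]C(=O)C(F)(F)F>>C=C[C@H:4]1[N:5](C)[O:9][C@@H:6](C(=O)C(F)(F)F)[C:7]1(C)C`. As drawn, from left to right, this step is a 1,3-dipolar cycloaddition of a nitrone to an alkene. What can you read off the drawing? On the left, C4 carries the vinyl group and is double-bonded to N5. N5 carries a methyl group and a positive charge, and O9 on N5 carries the negative charge. In the partner, C7 carries two methyl groups and is double-bonded to C6, and C6 carries the trifluoroacetyl group. What has to happen? Two bonds form, C4-C7 and O9-C6. C4-N5 drops to a single bond, and so does C7-C6. On the right of the arrow the atoms stand in a five-membered ring, with the vinyl group on C4 and the two methyl groups on C7.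

Which saddle point are we talking about? It is the exo one, with trifluoroacetyl as the reference group, and it is s-cis at the carbonyl group on C6. Where do the structures come from? The saddle point and the minima on both sides were optimised at B3LYP-D3(BJ)/def2-SVP, and every other level in this case is a single point on those geometries. That leaves three questions for you. How high is the barrier? What is the energy of the whole step? And how far do those numbers differ from level to level?

For the energies, the level is B3LYP-D3(BJ)/def2-SVP in the gas phase, the energies are given in electronic energy and a barrier is counted from the separated molecules, unless something else is named. Take the barrier now: this step carries a barrier of 14.1 kcal/mol at B3LYP-D3(BJ)/def2-SVP in the gas phase, in electronic energy, above the separated molecules. For the whole step you have a reaction energy of -15.8 kcal/mol at B3LYP-D3(BJ)/def2-SVP in the gas phase, in electronic energy, between the separate, relaxed molecules of the two sides.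

Now keep the structures and change the level. Next in line is B3LYP/6-31G(d). What do you read there? The step carries a barrier of 25.5 kcal/mol at B3LYP/6-31G(d)//B3LYP-D3(BJ)/def2-SVP in the gas phase, in electronic energy, above the separated molecules. The whole step comes out with a reaction energy of -6.3 kcal/mol at B3LYP/6-31G(d)//B3LYP-D3(BJ)/def2-SVP in the gas phase, in electronic energy, between the separate, relaxed molecules of the two sides. And the shift? Going from B3LYP-D3(BJ)/def2-SVP to B3LYP/6-31G(d)//B3LYP-D3(BJ)/def2-SVP, in electronic energy in the gas phase, raises the barrier, counted from the separated molecules, by 11.4 kcal/mol.

One level remains, on the same structures again. Here the step carries a barrier of 18.4 kcal/mol at ωB97X-D/6-311+G(d,p)//B3LYP-D3(BJ)/def2-SVP in the gas phase, in electronic energy, above the separated molecules. For the whole step you now have a reaction energy of -19.7 kcal/mol at ωB97X-D/6-311+G(d,p)//B3LYP-D3(BJ)/def2-SVP in the gas phase, in electronic energy, between the separate, relaxed molecules of the two sides. How large is this shift? Going from B3LYP-D3(BJ)/def2-SVP to ωB97X-D/6-311+G(d,p)//B3LYP-D3(BJ)/def2-SVP, in electronic energy in the gas phase, raises the barrier, counted from the separated molecules, by 4.3 kcal/mol.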